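How high is the barrier of the step `n1c(c2c(csc2nc1)-c1ccc(cc1)C)S[C@H](C)[C:4]([O-:5])=O.C[CH2:3][Br:9]>>c1(ccc(-c2c3c(S[C@H](C)[C:4]([O:5][CH2:3]C)=O)ncnc3sc2)cc1)C.[Br-:9]`, and how long are O5-C3 and C3-Br9 at its transition state?

The forecaster reasoned that an oxygen of the carboxylate should attack C3 from the rear and that bromide should leave. As drawn, O5 belongs to the carboxylate group of the substrate, C3 is the methylene carbon of the bromoethane, and Br9 is bonded to C3. O5-C3 forms and C3-Br9 breaks.

The forecaster reasoned that sharing the charge between two oxygens should make the carboxylate a moderate nucleophile. The forecaster argued that contacts between the carboxylate oxygens and the hydrogens of the bromoethane should bind the two partners, and that this attraction should be partly given up at the saddle point. The methyl group on C3 was thought to add a further cost to the barrier. From these points the forecaster inferred a figure for the barrier. The forecaster reasoned that bromide should be a far more stable anion than a carboxylate. It expected a moderate stretch of C3-Br9 at the saddle. It expected O5-C3 to be long there compared with the same bond in the ester product.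

The step is a displacement of halide from an alkyl halide by a carboxylate.

The origin of both energies and geometries is OrbMol v2, which is a neural network potential.

The zero is the partners' complex, with gas-phase electronic energy, unless noted.

The height of the barrier comes first. The calculation yields a barrier of 16.0 kcal/mol. The blind guess of 15.0 kcal/mol for the barrier was 1.0 kcal/mol too low. The path started from one starting conformer.

Bond orders (Wiberg) and charges were taken from GFN2-xTB. How far have the bonds come at the transition state? The calculation shows O5-C3 with a bond order of 0.28 in the transition state beside C3-Br9 with a bond order of 0.55. The carbon C4 of the carboxylate group enters as well, with C4-O5 with a bond order of 1.40. For the angle at C3, the structure has O5-C3-Br9 at 164° in the transition structure.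

Now the lengths, with O5-C3 as the bond that forms. The optimised structures have an O5-C3 distance of 1.45 Å in the path's last minimum and O5-C3 measuring 2.07 Å at the saddle point. The forecast of 2.05 Å for O5-C3 turned out 0.02 Å too short.

C3-Br9 is the bond that breaks. The computed geometries show C3-Br9 at 1.98 Å at the reactant end of the path and C3-Br9 measuring 2.47 Å at the saddle. The guess of 2.35 Å for C3-Br9 came out 0.12 Å too short. The potential approximates ωB97M-V in def2-TZVPD.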